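A: Here are `C#[C:6]/[O+:2]=[C:8](/N)[NH:4][O-:5]>>C#[C:6][O:5][NH:4][C:8](N)=[O:2]`, the first reaction, and `[H]/[O+:11]=[C-:1]/[CH:9](O)N=C>>C=N/[C:9](O)=[CH:1]/[OH:11]`, the second reaction.
B: Start with the ethynyl group on O2.
A: The molecule that goes in is `C#[C:6]/[O+:2]=[C:8](/N)[NH:4][O-:5]`. C6 is the inner carbon of an ethynyl group, and it hangs on O2. O2 carries a positive formal charge and is drawn with a double bond to C8. C8 bears an amino group and N4. N4 holds one hydrogen and O5, and O5 carries the negative formal charge.
B: Which atoms lie between O5 and C6?
A: N4, C8 and O2, in a chain of five atoms with O5 and C6 at its ends. O5-C6 forms and C6-O2 breaks, and at the saddle point the reacting atoms form a ring of five. The ethynyl group passes from one oxygen to the other.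
B: Name what stands at O2 and O5 at the end.
A: The product is `C#[C:6][O:5][NH:4][C:8](N)=[O:2]`. O2 is now the neutral oxygen of a carbonyl group on C8, and O5 is a neutral oxygen between C6 and N4. Both formal charges are gone. The reactant has four bonds to hydrogen: one on the terminal alkyne carbon, two in the amino group, one on N4. All four stand in the product too.
A: Each barrier is counted from the minimum at the reactant end of the path; all stand at ωB97M-V/def2-TZVP on geometries from B3LYP-D3(BJ)/def2-SVP in the gas phase. Temperature 298.15 K; zero-point and thermal terms from a frequency calculation at B3LYP-D3(BJ)/def2-SVP. For the first reaction, in kcal/mol: 13.9 in electronic energy, 12.4 with zero-point energy, 12.2 as an enthalpy, 13.1 as a free energy (harmonic, 1 atm), 13.0 as a free energy (low modes after Grimme, 1 M).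
B: Now the hydrogen H9 on C9.
A: What goes in is `[H]/[O+:11]=[C-:1]/[CH:9](O)N=C`. C9 is a carbon with four single bonds: to H9, to a hydroxyl group, to a nitrogen that is double-bonded to a methylene end, and to C1. C1 is drawn with a negative formal charge and a double bond to O11. O11 carries a hydrogen and the positive formal charge.
B: C1 has two neighbours in the drawing, C9 and O11.
A: It gets a third. C1-H9 forms and C9-H9 breaks: H9 moves over to the neighbouring carbon. C9-C1 rises to a double bond and C1-O11 drops to a single bond. C1, H9 and C9 form a ring at the saddle point, and O11 lies outside it.
B: Say what the product has at C1 and C9.
A: The product is `C=N/[C:9](O)=[CH:1]/[OH:11]`. C1 now bears the former H9 and a neutral hydroxyl group with O11. C9 keeps its hydroxyl group and the imine nitrogen. The new double bond between the two carbons stands next to the carbon-nitrogen double bond, and both formal charges are gone. The reactant has five bonds to hydrogen: one on O11, H9 on C9, one in the hydroxyl group, two in the methylene end.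
A: The second reaction's barrier in kcal/mol: electronic energy 10.2; with zero-point energy 8.3; enthalpy 7.8; free energy (harmonic, 1 atm) 9.3; free energy (low modes after Grimme, 1 M) 8.8.
B: The ethynyl group stays within its molecule; the migrating hydrogen stays within its own.
A: A move of the standard state from 1 atm to 1 M changes neither free-energy barrier: one species goes in and one saddle point comes out in each reaction. The low modes' treatment after Grimme moves the first reaction's barrier by about -0.2 and the second's by about -0.5 kcal/mol in the last step, apart from the standard state.
B: Set the two side by side, ethynyl group against hydrogen.
A: Read off the drawings, in the second reaction a hydrogen is among the atoms whose bonds form or break, in the first reaction none is; both start from one molecule and end as one. There are further likenesses. Each reactant is drawn with a positive oxygen and a negative atom, and each product is drawn neutral throughout. Each moves one group from one atom to another. The differences are many. In one a carbon group goes from oxygen to oxygen, with C8 and N4 between O2 and O5. In the other H9 goes between two carbons that are bonded to each other.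
B: The double bonds part them too: C8 keeps its drawn double bond to O2.
A: Yes, and next to H9 two drawn bonds change their order. One molecule holds a triple bond and an amino group, the other an imine and two hydroxyl groups at the end.
B: Place the ethynyl shift among other rings of five.
A: Among kin, the first reaction's zero-point step, -1.5 kcal/mol, lies between the first and the last tenth of the 206 reactions from one molecule with no hydrogen among the atoms whose bonds form or break, whose changing bonds close a ring of five: median -2.5, first and last tenth -4.4 and -0.4 kcal/mol. For the hydrogen that goes from C9 to C1, -1.9 kcal/mol is the second reaction's zero-point step; the 830 reactions from one molecule, where a hydrogen goes from carbon to carbon, have a median of -3.7, with the first tenth at -5.2 and the last at -2.7 kcal/mol: it lies above the last.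
B: Count the bonds to hydrogen again, H9 among them.
A: Ethynyl shift and hydrogen shift side by side: adding zero-point energy moves the first reaction's barrier by -1.5 and the second's by -1.9 kcal/mol: about the same step in both. By the drawings the reactants hold four and five bonds to hydrogen, and C9-H9 breaks on the way: the first reaction has four modes above 2,500 cm-1 in the reactant and four at the saddle point; the second has five and four; in both the first count equals the number of bonds to hydrogen atoms. Divided along the count, of the two zero-point steps the modes above 2,500 cm-1 give +0.6 in the first reaction and -4.2 kcal/mol in the second, 4.8 kcal/mol apart, the lower in the second reaction; all other modes together give -2.1 in the first and +2.3 kcal/mol in the second. Other pairs built like ours have been counted: in 79 of 100 pairs of this kind the zero-point step is the lower where a hydrogen is among the atoms whose bonds form or break; in this pair the two steps are about the same.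
B: Close with the ethynyl group and the migrating hydrogen whole.
A: From the ethynyl shift to the hydrogen shift, the first reaction's barrier less the second's is +3.7 kcal/mol in electronic energy and +4.2 kcal/mol in free energy (low modes after Grimme, 1 M): the gap moves by no more than 1.0 kcal/mol.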